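`O=[C:3]1[CH2:2][C:5](c2c(F)c(F)c(F)c(F)c2F)=[CH:6][CH2:8][O:7]1`

The reaction as drawn carries a pentafluorophenyl group on C5, one of the reacting atoms: `O=[C:3]1[CH2:2][C:5](c2c(F)c(F)c(F)c(F)c2F)=[CH:6][CH2:8][O:7]1>>O=[C:3]=[O:7].Fc1c(F)c(F)c([C:5](=[CH2:2])[CH:6]=[CH2:8])c(F)c1F`. As drawn, from left to right, this step is a retro-hetero-Diels-Alder loss of carbon dioxide from a 3,6-dihydro-2-pyranone to a diene.

The reactant is a six-membered ring of five carbon atoms and one oxygen atom, read around as C3, C2, C5, C6, C8 and O7. C3 is the carbonyl carbon of a cyclic ester: it bears the exocyclic oxygen and is bonded to the ring oxygen O7 on one side and to C2 on the other. C2 is a methylene group standing between C3 and C5. C5 is joined to C6 by the one carbon-carbon double bond of the ring, and it bears the aryl ring through a single bond. C6 carries one hydrogen. C8 is another methylene group, bonded to C6 and to O7. Fluorine occupies all five free positions of the aryl ring, two of them next to the bond to C5. The aryl group is the only substituent on the ring carbons, and the bonds of the aryl ring stand unchanged on both sides of the reaction.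

Two ring bonds change in the opening of the ring: C2-C3 breaks and C8-O7 breaks. One of these lies at C3 and the other at O7, so the unit of C3 and O7 is cut out of the ring. O7-C3 rises to a double bond, and C3 with its two oxygen atoms is now carbon dioxide. In the four-carbon chain that remains, C2-C5 rises to a double bond, C6-C8 rises to a double bond, and C5-C6 drops to a single bond. C2 and C8 are now the two methylene ends of the diene, and C5 bears the aryl group at an inner position of the chain.

Both barriers count from the reactant at its lowest located minimum, at B3LYP-D3(BJ)/def2-SVP, with geometries and harmonic frequencies of that level, as an ideal gas at 298.15 K and 1 atm; in this class one molecule passes through the saddle point. The Gibbs free energy of activation is the electronic barrier plus the changes in zero-point energy and thermal enthalpy, plus the entropy term, which is minus the temperature times the change in entropy. 40.6 kcal/mol in electronic energy, 38.5 kcal/mol in free energy: a correction of -2.1 kcal/mol. In the 491 reactions counted for this class the median correction is -2.2 kcal/mol, four in five from -2.9 kcal/mol to -1.4 kcal/mol; here it lies inside that range. What to try on a further reaction of the class: take off 2.2 kcal/mol, allow a margin of 0.8 kcal/mol; at least four cases in five stayed inside that. 40.6 kcal/mol less 2.2 kcal/mol leaves 38.4 kcal/mol; computed: 38.5 kcal/mol; the gap, 0.1 kcal/mol, lies inside the margin.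

How often such an estimate holds was counted on some computed cases of the class; for further cases it may hold less often.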